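What the forecaster could see was the drawn reaction, `[OH:2][CH2:6][C:10](=[O:4])[CH:7]=[C:5]=[O:3]>>[O:2]=[CH2:6].[OH:4][c:10]1[c:5](=[O:3])[cH:7]1`, the list of the bonds that change, and the method to be used; what it could see nothing of was any energy, length or bond order from the calculation itself. The drawing already says a good deal. The reactant `[O:3]=[C:5]=[CH:7][C:10](=[O:4])[CH2:6][OH:2]` is an open chain in which the ketone carbon C10 carries the hydroxymethyl carbon C6 on one side and the ketene unit, C7 and C5, on the other. On the product side stand two molecules, `[CH2:6]=[O:2]` and `[O:3]=[c:5]1[cH:7][c:10]1[OH:4]`. To get there, O2-H2 breaks and O4-H2 forms, which moves the hydroxyl hydrogen onto the ketone oxygen. C6-C10 breaks, which sets C6 and O2 free as the small fragment. C10-C5 forms, and so a three-membered ring of C10, C5 and C7 closes.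

From this the forecaster reasoned toward a barrier. It pictured the hydrogen passing through a tight cyclic arrangement of O2, C6, C10, O4 and H2, and it thought that closing a small ring onto the ketene carbon would be demanding as well. Both features should push the barrier up, in the forecaster's view. Against that, the forecaster argued that the ketene carbon would bond readily to C10 and that the new ring would be stabilised to some degree, which should keep the barrier from being extreme. The forecaster judged that a small ring plus a small fragment would lie well above the open chain in energy, so the transition state should look like the products. On the geometry, the forecaster expected C6-C10 to be stretched a long way toward breaking. It also expected H2 to sit closer to O4 than to O2.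

The geometry of the saddle point comes first. For the hydrogen, the reference points are O2-H2 at 0.98 Å at the reactant end of the path and O4-H2 at 0.99 Å at the product end of the path. At the optimised saddle point the hydrogen is found with O2-H2 at 1.48 Å at the transition state and O4-H2 at 1.04 Å. On the new bond to oxygen, the forecast of 1.15 Å for O4-H2 is 0.11 Å longer than the calculated value and counts as a hit. The carbon skeleton starts from C6-C10 at 1.53 Å at the reactant end of the path, and the calculation locates C6-C10 at 2.36 Å at the transition state. The forecast of 2.10 Å for C6-C10 is 0.26 Å shorter than the calculated value. The ring-closing contact appears as C10-C5 at 1.76 Å, to be set beside C10-C5 at 1.44 Å at the product end of the path.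

Lengths say where the atoms are; how much bonding has changed is a separate question, and for it bond orders are Wiberg bond orders in the IAO basis and charges are IAO charges. For the hydrogen transfer, O2-H2 has covered 86% of the way to its product bond order at the transition state, and O4-H2 has covered 85% of the way to its product bond order. For the two carbon-carbon bonds, C6-C10 has covered 77% of the way to its product bond order, while C10-C5 has covered 54% of the way to its product bond order. As for the sequence on the way there, along the path C10-C5 lags behind C6-C10, and along the path O2-H2 and O4-H2 change together. On average the four forming and breaking bonds stand at 75% of their change in bond order at the transition state. Regarding the place of the saddle point on the path, the blind forecast that the transition state would be late holds: the saddle point is late.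

There remains the energy. By convention, energies are given in electronic energy at B3LYP-D3(BJ)/def2-SVP in the gas phase, unless something else is named, and a barrier is counted from the minimum at the reactant end of the path. The two ends of the path are separated by a reaction energy in electronic energy between the minima at the two ends of the path at B3LYP-D3(BJ)/def2-SVP in the gas phase that comes to 49.9 kcal/mol. Single points on the same geometries yield a barrier of 96.2 kcal/mol in electronic energy above the minimum at the reactant end of the path at ωB97M-V/def2-TZVP//B3LYP-D3(BJ)/def2-SVP in the gas phase. A second functional returns a barrier of 92.7 kcal/mol in electronic energy above the minimum at the reactant end of the path at M06-2X/def2-TZVP//B3LYP-D3(BJ)/def2-SVP in the gas phase. The optimisation itself comes with a barrier of 88.7 kcal/mol in electronic energy above the minimum at the reactant end of the path at B3LYP-D3(BJ)/def2-SVP in the gas phase. As to the height of the climb, the blind forecast of 50.0 kcal/mol for the barrier in electronic energy above the minimum at the reactant end of the path at B3LYP-D3(BJ)/def2-SVP in the gas phase lies 38.7 kcal/mol under the calculated value.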